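Take the first structure as drawn, `C[N@H+](N)/C=[C-]/N`, or with its labels, `N/[C-:7]=[CH:9]/[N@@H+:3](N)[CH3:1]`. N3 carries four substituents and a formal positive charge. The four are the methyl group whose carbon is C1, the hydrogen H3, an amino group, and the vinyl carbon C9. C9 is double-bonded to C7. C7 bears an amino group and a formal negative charge, and it has just these two neighbours. Plus and minus sit in one molecule, with C9 standing between the two charged atoms. The methyl carbon hangs on the positive nitrogen, and the carbon with the negative charge has an open place. What does the opening step do with this arrangement? In step 1 C1-C7 forms and C1-N3 breaks. Read as a drawing, that is a methyl group changing its seat from nitrogen to carbon, with its three hydrogens kept on it.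

How does the methyl carbon sit between its two partners at the saddle point? The optimised structure has 2.41 Å for C1-C7 and 2.08 Å for C1-N3 at the saddle point of step 1. Distances alone say nothing about how much bond there is, and for that a measure is needed. On what that measure is: the charges are IAO charges and the bond orders are of Wiberg's kind, in the IAO basis, at B3LYP-D3(BJ)/def2-SVP on the data set's geometries. By it the calculation finds C1-C7 with a bond order of 0.43 at the saddle point of step 1 and C1-N3 with a bond order of 0.42.

The product of this step is `C/C(N)=C\NN`, with labels `N/[C:7](=[CH:9]/[NH:3]N)[CH3:1]`. Both formal charges are gone from the drawing. C1 is now a methyl group on C7, and C7 keeps its amino group and its double bond to C9. N3 has three substituents: H3, the amino group and C9. The atoms are those of the reactant, and what has changed is where the methyl group is attached. The drawing is a neutral open chain, with no ring in it.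

Labels run through the whole chain; which of several like atoms carries a label into the next step is our convention and no finding.

What can this neutral molecule give up? The methyl carbon C1 holds H1, and N3 holds H3. Between C1 and N3 stand C7 and C9, joined by the double bond. In step 2 H3-H1 forms and C1-H1 and N3-H3 break. The two hydrogens pair with each other, and the chain is left with two hydrogens fewer.

At the saddle point the reacting atoms form a ring of six atoms: H1, C1, C7, C9, N3 and H3. The distances around the two hydrogens come out as 0.96 Å for H3-H1 and 1.57 Å for C1-H1 and 1.46 Å for N3-H3 at the saddle point of step 2. How much bond is there between the two hydrogens in that picture, and how much is left of the two bonds they give up? The bond orders show H3-H1 with a bond order of 0.49, beside C1-H1 with a bond order of 0.39 and N3-H3 with a bond order of 0.39.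

The carbon and nitrogen side of that ring has to be redrawn as well. Between the two drawn sides of the second step, C1-C7 rises to a double bond, C7-C9 drops to a single bond, and N3-C9 rises to a double bond. Where do these three bonds stand at the saddle point? In the computed picture there is C1-C7 with a bond order of 1.37, C7-C9 with a bond order of 1.38 and N3-C9 with a bond order of 1.43.

The product side holds two molecules, `C=C(N)/C=N/N` and `[H][H]`; with labels, `N[C:7](/[CH:9]=[N:3]/N)=[CH2:1]` and `[H][H]`. In the chain, C1 is a terminal methylene carbon, double-bonded to C7. C7 holds its amino group and a single bond to C9. C9 is double-bonded to N3, and N3 carries the amino group and a lone pair in place of its hydrogen. The two double bonds are neighbours across the single bond in the middle of the chain. H3 and H1 make up the hydrogen molecule.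

From the first structure to the last, by the labels: C1-C7 and H3-H1 are there at the end and were not at the start; C1-N3, C1-H1 and N3-H3 were there at the start and are not at the end.

That is what drawings and geometries tell. How high do the two saddle points stand, and where do the three sides lie?

At B3LYP-D3/TZVP in the gas phase, all energies are electronic energies, without zero-point or thermal corrections; a barrier counts from the side before its step, each molecule optimised on its own. Bond orders and charges are ours, at B3LYP-D3(BJ)/def2-SVP on the RGD1 data set's geometries; the energies, at B3LYP-D3/TZVP, are the set's own; it tied each saddle point to its reaction by a trained classifier and reports no path followed from any of them at a DFT level.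

Each step is an entry of its own in the data set; we have joined them: one entry's product is the next entry's reactant, and its energies in the two entries agree within 0.05 kcal/mol. Whether a molecule would take this road, the numbers do not say. In kcal/mol, with the starting molecule at zero: step 1 climbs 39.8 to 39.8 and ends at -55.7; step 2 climbs 54.8 to -0.9 and ends at -40.9.

One height can be taken apart to show how it is built: the product of step 1 lies 55.7 kcal/mol below the starting molecule; step 2's barrier is 54.8 kcal/mol; so its saddle point lies 0.9 kcal/mol below the starting molecule. On the top of the profile, the highest point of this chain is the saddle point of step 1, 39.8 kcal/mol above the starting molecule. Counted between points of the profile, the largest rise from a point of this chain to a later saddle point is 54.8 kcal/mol, from the product of step 1 to the saddle point of step 2. For the last side, this chain ends 40.9 kcal/mol below the starting molecule. With the two steps set against each other, step 2 has the largest barrier, 54.8 kcal/mol, which is also the largest rise to any later saddle point: judged by electronic energy, it is the slowest step of this chain. The slowest step of this chain is not its highest point: step 2 has the largest barrier, and the highest point is the saddle point of step 1.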